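The forecaster had the drawn structures, the bonds that change, the level and the medium, and what was asked. It had no number from the calculation at all. So start where it started, with the drawing: `CC(C)(C1CCCC1)[c:2]1[n:3][s:8][c:5](=O)[o:9]1>>CC(C)(C1CCCC1)[C:2]#[N+:3][S-:8].O=[C:5]=[O:9]`.

As drawn, from left to right, this step is a loss of carbon dioxide from a 1,3,4-oxathiazol-2-one to a nitrile sulfide.

Reading the left side atom by atom: the ring has five members, namely C2, N3, S8, C5 and O9. C2 carries a quaternary carbon, and that carbon bears two methyl groups and a cyclopentyl ring. C5 carries a carbonyl oxygen outside the ring. On the right side there are two fragments. One keeps the alkyl group with C2, N3 and S8: C2 and N3 are joined by a triple bond, N3 has a formal plus and S8 a formal minus. The other is carbon dioxide, made of C5, O9 and the carbonyl oxygen. Two ring bonds must break, C2-O9 and S8-C5, and nothing forms between atoms that were not already bonded. The structures alone leave three questions open: how far each of these bonds stretches at the saddle point, where on the path that saddle point sits, and how high it lies.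

The forecaster reasoned that two sigma bonds would have to be paid for at once. It expected only partial compensation for that cost at the transition state. The forecaster thought the group on C2 would lower the barrier only slightly. The forecaster reasoned its way from these costs to a single figure for the barrier. The forecaster judged the sulfur-carbon bond the softer and weaker of the two, and it expected that bond to stretch further at the transition state. The carbon-oxygen bond should stay shorter and stiffer at that point. Both bonds would be beyond bonding distance yet short of separated fragments. The forecaster concluded that the transition state would be central, about midway along the path.

Now the geometry, beginning with the intact ring. The optimised structure has C2-O9 at 1.37 Å at the reactant end of the path and S8-C5 at 1.79 Å.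

Turning to the carbon-oxygen bond at the saddle point, the calculation has C2-O9 at 2.07 Å at the transition state. The forecast of 1.95 Å for C2-O9 is 0.12 Å shorter than the calculated value and counts as a hit.

Over at sulfur, the same structure shows S8-C5 at 2.17 Å. The forecast of 2.35 Å for S8-C5 is 0.18 Å longer than the calculated value.

Distances are one measure, and bond orders are another. By bond order is meant the Wiberg bond order in the IAO basis, by charge the IAO charge, at B3LYP-D3(BJ)/def2-SVP. The saddle point carries a bond order of 0.26 for C2-O9 at the transition state and a bond order of 0.55 for S8-C5. How far has each bond come? C2-O9 has made 75% of its change in bond order, and S8-C5 has made 48% of its change in bond order. The two breaking bonds have made 62% of their change in bond order on average. The blind forecast that the transition state would be central does not hold: this is a late transition state.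

Which of the pair has travelled further? At the transition state, C2-O9 is further along than S8-C5. The forecaster's guess that the sulfur-carbon bond would stretch further does not hold. The computed path gives a synchronicity of 0.78 at the transition state.

C2-N3 and C5-O9 are two of the ring bonds that stay. The saddle point has a bond order of 2.29 for C2-N3 at the transition state and a bond order of 1.54 for C5-O9.

Next the charges, taken atom by atom on the ring. The starting values are 0.33 e on S8 at the reactant end of the path and -0.30 e on O9. At the saddle point, the same two atoms carry 0.09 e on S8 at the transition state and -0.45 e on O9. For the carbonyl carbon the pair runs from 0.36 e on C5 at the reactant end of the path to 0.51 e on C5 at the transition state.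

That leaves the energy. Energies are given in electronic energy at ωB97M-V/def2-TZVP//B3LYP-D3(BJ)/def2-SVP in the gas phase, unless something else is named, and a barrier is counted from the minimum at the reactant end of the path. The path has a single stage. The step as a whole comes with a reaction energy in electronic energy between the minima at the two ends of the path at ωB97M-V/def2-TZVP//B3LYP-D3(BJ)/def2-SVP in the gas phase that comes to 14.7 kcal/mol.

For the climb to the saddle point, the calculation has a barrier in electronic energy above the minimum at the reactant end of the path at ωB97M-V/def2-TZVP//B3LYP-D3(BJ)/def2-SVP in the gas phase that comes to 36.1 kcal/mol. The blind forecast of 32.0 kcal/mol for the barrier in electronic energy above the minimum at the reactant end of the path at ωB97M-V/def2-TZVP//B3LYP-D3(BJ)/def2-SVP in the gas phase lies 4.1 kcal/mol under the calculated value.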